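`N#CC[C@H:7]1[CH:9]=[N:6][CH2:3]1`

One bond has to break and none has to form: C7-C3, the ring bond that joins the methine carbon C7 to the methylene carbon C3, breaks, and the ring opens there. C7-C9 rises to a double bond, N6-C3 rises to a double bond, and C9-N6 drops to a single bond. As drawn, the whole change is `N#CC[C@H:7]1[CH:9]=[N:6][CH2:3]1>>N#CC/[CH:7]=[CH:9]/[N:6]=[CH2:3]`. The reactant, `N#CC[C@H]1C=NC1`, is a four-membered ring of three carbons and one nitrogen, with one double bond inside the ring, between a carbon and the nitrogen. Its labelled form is `N#CC[C@H:7]1[CH:9]=[N:6][CH2:3]1`. Around the ring the atoms run C7, C9, N6, C3 and back to C7. C9 carries one hydrogen, N6 carries none, and C3 carries two. C7 carries one hydrogen and the cyanomethyl group, and it is the one stereocentre of the molecule. That group is the only substituent on the ring; it stands on C7, next to both C9 and C3. Its cyano group lies one methylene away from the ring, and none of its bonds changes. The product, `[CH2:3]=[N:6]/[CH:9]=[CH:7]/CC#N`, is an isomer of the reactant and has no ring but the open chain of an azadiene, with nitrogen at an inner position. The former ring atoms stand in it in the order C7, C9, N6, C3. No hydrogen moves: C7 and C9 still carry one each, and C3 still carries two, now as the methylene end of the chain. The cyanomethyl group stays on C7, at the other end of the azadiene, and the cyano group keeps its place at the tip of that side chain. The double bond at C7 is drawn with the cyanomethyl group and N6 on opposite sides, and C7 is no stereocentre in the product. This reaction's class has a card, which rests on 34 reactions of our own computing; each is, as drawn, a four-electron ring opening of a 1-azetine, and has a path that joins its two ends; all of them are computed here along the path that forms the new stereogenic double bond in the (E) form, and start from a 2-phenyl-1-azetine with a group at position 4 or a 1-azetine with a group at position 3. A barrier counts from the minimum at the reactant end of the path; all energies are electronic, at ωB97M-V/def2-TZVP//B3LYP-D3(BJ)/def2-SVP in the gas phase. From 27.8 kcal/mol to 36.4 kcal/mol run the middle eight tenths of the card's barriers; the median of all is 33.6 kcal/mol. With each member left out in turn, the median of the others misses its barrier by 2.9 kcal/mol on the mean and comes within two kcal/mol for 41% of them. This reaction's own estimate, made without it, is 33.4 kcal/mol. The barrier from the calculation itself is 36.4 kcal/mol. Against the card's middle eight tenths this barrier lies at the span's upper edge. The estimate is 3.0 kcal/mol too low; this miss is about as large as the card's mean error, 2.9 kcal/mol. At the saddle point, C7-C3 measures 2.08 Å to 2.12 Å in eight of ten of the card's reactions, 2.10 Å by the card's estimate and 2.10 Å in the calculation. As judged by how far its bonds have changed, the saddle point is central.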